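The case begins with what the drawing itself gives, the groups on and next to the reacting atoms of `CC(=O)OC[C:4](=[C:10]=[O:7])[C:5](C)=[O:8].C[C:6]#[CH:3]>>CC(=O)OC[c:4]1[c:10](=[O:7])[cH:3][c:6](C)[o:8][c:5]1C`. The ketene is `CC(=O)OC[C:4](=[C:10]=[O:7])[C:5](C)=[O:8]`. In it C4 is doubly bonded to C10, and C10 is doubly bonded to O7. C4 carries two further substituents. One is an acetoxymethyl group, so a methylene stands directly on C4 and the ester group lies beyond that methylene. The other is an acetyl group, whose carbonyl carbon C5 is bonded to C4 and bears a methyl group, and whose carbonyl oxygen is O8. C10 and C5 thus both stand on C4, each with its own oxygen doubly bonded to it. The second molecule is `C[C:6]#[CH:3]`. Its triple bond joins C6 and C3. C6 bears a methyl group and C3 bears a hydrogen.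

The step drawn here, read from left to right, is a [4+2] cycloaddition of an alpha-oxoketene with an alkyne to a 4H-pyran-4-one.

The product is `CC(=O)OC[c:4]1[c:10](=[O:7])[cH:3][c:6](C)[o:8][c:5]1C`. It contains a six-membered ring. The atoms of that ring run from O8 to C5, C4, C10, C3 and C6 and back to O8. Two bonds form between the partners: O8-C6 closes the link from the acetyl oxygen to the methyl-bearing alkyne carbon, and C10-C3 is the new bond from the ketene carbon to the hydrogen-bearing alkyne carbon. O8 thus ends up in the ring as its oxygen, while O7 stands outside the ring on C10 as the carbonyl oxygen of the product. The other bonds around the ring are redrawn. O8-C5 drops to a single bond. C5-C4 rises to a double bond. C4-C10 drops to a single bond. C6-C3 drops from a triple to a double bond. C10-O7 is drawn as a double bond on both sides of the arrow. The substituents stay on the atoms that carry them in the reactants: C5 has its methyl group, C4 its acetoxymethyl group, C6 its methyl group and C3 its hydrogen. The ring therefore carries a methyl group on each of the two ring carbons bonded to O8, and the acetoxymethyl group stands on C4, between C5 and the carbonyl carbon C10. The ester group is drawn unchanged on both sides of the arrow.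

A bond's progress is the share made of its change in Wiberg bond order from end to end of the path; the energies, electronic, in the gas phase, at B3LYP-D3(BJ)/def2-SVP, count from the complex of the two partners. The step has a barrier of 23.7 kcal/mol and a reaction energy of -58.7 kcal/mol. At the saddle point O8-C6 measures 2.37 Å (bond order 0.11) and C10-C3 measures 1.94 Å (bond order 0.42).

The 244 steps of its class, computed alike, have a median of 24% for how far the two forming bonds have come at the saddle point, and eight of ten lie between 15% and 27%; here it is 24% on the mean: this step lies inside that span. Cut in two at their median reaction energy, -58.4 kcal/mol, these steps part so: the more downhill half has its saddle points at a median of 23%, the other half at 25%: in this class the bonds have come less far at the saddle points of the more downhill steps; this step is of the more downhill half. Its class beside two others computed alike, in the order of their median reaction energies; each gives that median and the median of how far the bonds have come at the saddle points: this step's class, 244 steps: -58.4 kcal/mol, 24%; a 1,3-dipolar cycloaddition of a nitrile sulfide to an alkene, 701 steps: -34.9 kcal/mol, 27%; a retro-Diels-Alder loss of an alkene from a bicyclooctadiene to an arene, 114 steps: -5.2 kcal/mol, 51%. In 0 of every 100 steps of this step's class the bond that stands in O8-C6's place is further along at the saddle point than the one in C10-C3's, in 67 the other way round; in 33 the two are level or no call can be made; in this step C10-C3 is the further along. On a next step of this step's class allow for 9 points to either side of the class's median: eight of ten or more of its steps lie within that; less far the more downhill that next step is. At the more reliable ωB97M-V/def2-TZVP the median reaction energy for the 1,3-dipolar cycloaddition of a nitrile sulfide to an alkene would be about -45 kcal/mol in place of -34.9 kcal/mol.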